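Look at the reaction as drawn: `C/[CH:9]=[N+:6](/C)[O-:3].C/[CH:5]=[CH:7]/C(F)(F)F>>C[C@@H:9]1[N:6](C)[O:3][C@H:7](C(F)(F)F)[C@H:5]1C`. What sits on the reacting atoms? C9 carries a methyl group and is double-bonded to N6, which carries a second methyl group and O3, the atom with the formal negative charge. On the other partner, C5 carries a methyl group and C7 carries the trifluoromethyl group. The new bonds are C9-C5 and O3-C7. C9-N6 drops to a single bond, and so does C5-C7. The product is a five-membered ring. As drawn, from left to right, this step is a 1,3-dipolar cycloaddition of a nitrone to an alkene.

How high should the climb be? The forecaster reasoned that the methyl group on C5 would hinder the approach. It thought that the trifluoromethyl group would lower the alkene's frontier orbital only slightly for want of conjugation. A trans-disubstituted alkene should also react more sluggishly than a monosubstituted one. And the end of the path? The forecaster expected energy to be released as two pi bonds gave way to two sigma bonds. It expected the adjacent substituents to reduce that gain slightly.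

Now you can turn to the calculation. Unless the sentence names something else, read every energy as electronic energy at ωB97M-V/def2-TZVP on geometries from B3LYP-D3(BJ)/def2-SVP in the gas phase and every barrier as measured from the separated molecules. The saddle point comes out with a 16.3 kcal/mol barrier at ωB97M-V/def2-TZVP//B3LYP-D3(BJ)/def2-SVP in the gas phase, in electronic energy, above the separated molecules. On the height of the climb: the blind forecast of 15.0 kcal/mol for the barrier in electronic energy above the separated molecules at ωB97M-V/def2-TZVP//B3LYP-D3(BJ)/def2-SVP in the gas phase came out 1.3 kcal/mol too low, which counts as a hit.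

Is that the only number you could quote for this saddle point? Move through the kinds of energy. Zero-point energy comes next, with an 18.1 kcal/mol barrier at ωB97M-V/def2-TZVP//B3LYP-D3(BJ)/def2-SVP in the gas phase, in electronic energy with zero-point energy, above the separated molecules. Enthalpy brings a 17.2 kcal/mol barrier at ωB97M-V/def2-TZVP//B3LYP-D3(BJ)/def2-SVP in the gas phase, in enthalpy, above the separated molecules. Free energy brings a 32.1 kcal/mol barrier at ωB97M-V/def2-TZVP//B3LYP-D3(BJ)/def2-SVP in the gas phase, in free energy (harmonic, 1 atm), above the separated molecules. Treating low modes after Grimme means placing each vibration's entropy between that of a harmonic oscillator and that of a free rotor, the softer the vibration the closer to the rotor, while zero-point energy and enthalpy stay harmonic. That treatment gives a 32.3 kcal/mol barrier at ωB97M-V/def2-TZVP//B3LYP-D3(BJ)/def2-SVP in the gas phase, in free energy (low modes after Grimme, 1 atm), above the separated molecules. Now change the standard state. The harmonic treatment then gives a 30.2 kcal/mol barrier at ωB97M-V/def2-TZVP//B3LYP-D3(BJ)/def2-SVP in the gas phase, in free energy (harmonic, 1 M), above the separated molecules. The Grimme treatment gives a 30.4 kcal/mol barrier at ωB97M-V/def2-TZVP//B3LYP-D3(BJ)/def2-SVP in the gas phase, in free energy (low modes after Grimme, 1 M), above the separated molecules.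

What happens if you keep the geometries and change the level? The barrier in electronic energy above the separated molecules in the gas phase, always with the saddle point and the minima on both sides as optimised at B3LYP-D3(BJ)/def2-SVP, comes to 9.6 kcal/mol at B3LYP-D3(BJ)/def2-SVP, 9.4 kcal/mol at B3LYP-D3(BJ)/6-31G(d), 14.6 kcal/mol at M06-2X/6-311+G(d,p), 18.5 kcal/mol at ωB97X-D/def2-TZVP and 16.3 kcal/mol at ωB97M-V/def2-TZVP. Now compare each with the level of the geometries themselves. First, set against B3LYP-D3(BJ)/def2-SVP, B3LYP-D3(BJ)/6-31G(d)//B3LYP-D3(BJ)/def2-SVP moves the barrier, counted from the separated molecules, by 0.2 kcal/mol: the two values count as about the same; both barriers are in electronic energy in the gas phase. Next, set against B3LYP-D3(BJ)/def2-SVP, M06-2X/6-311+G(d,p)//B3LYP-D3(BJ)/def2-SVP raises the barrier, counted from the separated molecules, by 5.0 kcal/mol; both barriers are in electronic energy in the gas phase. Then, set against B3LYP-D3(BJ)/def2-SVP, ωB97X-D/def2-TZVP//B3LYP-D3(BJ)/def2-SVP raises the barrier, counted from the separated molecules, by 8.9 kcal/mol; both barriers are in electronic energy in the gas phase.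

And a surrounding solvent? The barrier, counted from the separated molecules, rises by 2.5 kcal/mol on the way from the gas phase into a conductor-like polarizable continuum model of acetonitrile, at B3LYP-D3(BJ)/def2-SVP, in electronic energy, while the barrier, counted from the separated molecules, rises by 2.0 kcal/mol on the way from the gas phase into the SMD (solvation model based on density) continuum model of acetonitrile, at B3LYP-D3(BJ)/def2-SVP, in electronic energy. For the second solvent, the barrier, counted from the separated molecules, rises by 1.4 kcal/mol on the way from the gas phase into a conductor-like polarizable continuum model of toluene, at B3LYP-D3(BJ)/def2-SVP, in electronic energy, while the barrier, counted from the separated molecules, rises by 2.0 kcal/mol on the way from the gas phase into the SMD (solvation model based on density) continuum model of toluene, at B3LYP-D3(BJ)/def2-SVP, in electronic energy.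

Where does the step lead? The path ends with a reaction energy of -23.4 kcal/mol at ωB97M-V/def2-TZVP//B3LYP-D3(BJ)/def2-SVP in the gas phase, in electronic energy, between the minima at the two ends of the path. You also have a reaction energy of -17.0 kcal/mol at B3LYP-D3(BJ)/def2-SVP in the gas phase, in electronic energy, between the minima at the two ends of the path. The calculation reports a reaction energy of -32.9 kcal/mol at ωB97M-V/def2-TZVP//B3LYP-D3(BJ)/def2-SVP in the gas phase, in electronic energy, between the separate, relaxed molecules of the two sides. The blind forecast of -30.0 kcal/mol for the reaction energy in electronic energy between the separate, relaxed molecules of the two sides at ωB97M-V/def2-TZVP//B3LYP-D3(BJ)/def2-SVP in the gas phase came out 2.9 kcal/mol too high.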